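`C[C:4]1=[C:6](C2CCCC2)[CH2:1][C:8](=O)[O:9][CH2:5]1`

C4 bears a methyl group and C6 a cyclopentyl group, and a double bond joins these two carbons. C1 is a methylene group between C6 and the carbonyl carbon C8. C5 is a methylene group between C4 and the ring oxygen O9, which is bonded to C8. The ring of the reactant has six members.

The step as drawn is `C[C:4]1=[C:6](C2CCCC2)[CH2:1][C:8](=O)[O:9][CH2:5]1>>C[C:4]([C:6](C1CCCC1)=[CH2:1])=[CH2:5].O=[C:8]=[O:9]`. The step drawn here, read from left to right, is a retro-hetero-Diels-Alder loss of carbon dioxide from a 3,6-dihydro-2-pyranone to a diene. Two bonds break: C1-C8 and C5-O9. As drawn, C1-C6 and C4-C5 each rise to a double bond, O9-C8 rises to a double bond, and C6-C4 drops to a single bond.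

What would one expect from these structures? The forecaster reasoned that the step would pass through one transition state and no intermediate, so that the path should run in a single stage. Stretching C5-O9 was expected to develop an allylic cation across C5, C4 and C6, with carboxylate-like charge on the ester oxygens. The forecaster argued that the methyl and cyclopentyl groups would stabilize that cation. It reasoned that C1-C8 would be stiffer and would lack such polar assistance, so that C5-O9 should loosen well before it. The forecaster assumed that both bonds would have to stretch before conjugation and carbon dioxide repaid the cost, and that the alkyl groups would lower that cost. It reasoned that this balance would fix a value for the barrier. The forecaster judged that the leading bond would be largely broken at the saddle and the trailing one only partly extended, and that the transition state would be central.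

The level is B3LYP-D3(BJ)/def2-SVP in the gas phase and the energies are given in electronic energy, unless something else is named; a barrier is counted from the minimum at the reactant end of the path. Charges are IAO charges and bond orders are Wiberg bond orders in the IAO basis.

Where do C1-C8 and C5-O9 stand on the climb? At 25% of the stretch of the path in which the bonds change the electronic energy at B3LYP-D3(BJ)/def2-SVP in the gas phase is 28.8 kcal/mol above the minimum at the reactant end of the path, with C1-C8 at 1.56 Å (bond order 0.89), C5-O9 at 1.91 Å (0.63).

Where does the transition state lie? The transition state lies at 52% of the stretch of the path in which the bonds change. As to its place, the blind forecast that the transition state would be central holds: judged by how far the bond changes have come, the transition state is central.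

How high does it stand? The calculation gives a barrier of 38.2 kcal/mol in electronic energy above the minimum at the reactant end of the path at B3LYP-D3(BJ)/def2-SVP in the gas phase. Beside it stands a barrier of 44.0 kcal/mol in electronic energy above the minimum at the reactant end of the path at ωB97M-V/def2-TZVP//B3LYP-D3(BJ)/def2-SVP in the gas phase. The blind forecast of 39.0 kcal/mol for the barrier in electronic energy above the minimum at the reactant end of the path at B3LYP-D3(BJ)/def2-SVP in the gas phase lies 0.8 kcal/mol over the calculated value and counts as a hit.

Do the bonds change together or one after the other? The blind forecast that C5-O9 would change before C1-C8 along the path holds: along the path C5-O9 changes before C1-C8. C5-O9 reaches half of its change at 37% of the stretch of the path in which the bonds change, and C1-C8 reaches half of its change at 63% of that stretch. C5-O9 is further along than C1-C8 at the transition state.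

Beyond the saddle point, C1-C8 and C5-O9 are the bonds to read again. At 75% of the stretch of the path in which the bonds change the electronic energy at B3LYP-D3(BJ)/def2-SVP in the gas phase is 31.7 kcal/mol above the minimum at the reactant end of the path, with C1-C8 at 2.01 Å (bond order 0.31), C5-O9 at 2.44 Å (0.07). At 75% of that stretch the path is not yet at its end: the energy there lies 29.3 kcal/mol above the minimum at the product end of the path. The step has a reaction energy in electronic energy between the minima at the two ends of the path at B3LYP-D3(BJ)/def2-SVP in the gas phase that comes to 2.4 kcal/mol.

How many stages does the path have? The blind forecast that the path would run in one stage holds: the path runs in one stage.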